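`Fc1cc(F)cc([C@H:7]2[CH:3]=[CH:1][S:4]2)c1`

Which bonds have to be made and broken among S4, C1, C3 and C7 in `Fc1cc(F)cc([C@H:7]2[CH:3]=[CH:1][S:4]2)c1>>Fc1cc(F)cc(/[CH:7]=[CH:3]/[CH:1]=[S:4])c1`? As drawn, from left to right, this step is a four-electron ring opening of a 2H-thiete. Let us take the bonds one at a time. S4-C7 breaks, and you will find no other bond lost outright. S4-C1 rises to a double bond, C3-C7 rises to a double bond, and C1-C3 drops to a single bond. What, then, do you have on the left? A four-membered ring of S4, C1, C3 and C7, with S4 joined to both C1 and C7. What sits at C7? One hydrogen and a difluorophenyl group, whose two fluorine atoms stand meta to the bond to C7, and C7 is drawn there as a stereocentre. C1 and C3 each carry one hydrogen. And on the right? You have an open chain that runs from the difluorophenyl group through C7, C3 and C1 to S4, a thioaldehyde with C7 now a carbon of a double bond drawn trans. Every barrier here is an electronic energy at B3LYP-D3(BJ)/def2-SVP; a barrier is counted from the reactant at its lowest located minimum; no structure was relaxed in a solvent model: each such model acts on the gas-phase geometries as they are. For this step a barrier of 15.7 kcal/mol in the gas phase stands beside one of 15.1 kcal/mol in a conductor-like polarizable continuum model of toluene; the shift with the change of medium is -0.6 kcal/mol. With 106 steps of this class counted, the shifts centre on a median of -0.6 kcal/mol, with eight of ten inside -1.1 kcal/mol to -0.1 kcal/mol; this step is one of the counted; it lies within that span. For a further step that belongs to this class, the class's rule gives that step's barrier in the conductor-like model of toluene as the one in the gas phase less 0.6 kcal/mol, in most cases within 0.5 kcal/mol, the farthest that the span runs from its median; what the margin covers is the shift's spread among the counted steps, not a model's error; with 0.5 kcal/mol of margin on 0.6 kcal/mol, eight cases of ten share the sign of the shift, while its size runs from -1.1 kcal/mol to -0.1 kcal/mol: which way is settled, how far is not. For the step at hand, 15.7 kcal/mol less 0.6 kcal/mol gives 15.1 kcal/mol, the very value computed in the conductor-like model of toluene, to the tenth; without the 0.6 kcal/mol of the rule the gap is 0.6 kcal/mol.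

How often such an estimate holds was counted on some computed cases of the class; for further cases it may hold less often.

On the same geometries the more reliable ωB97M-V/def2-TZVP gives this step a gas-phase barrier of 23.4 kcal/mol.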